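Which bonds change in the step `FC(F)(F)/[C:6](=[CH:7]\CCCC[CH:4]=[CH2:3])[CH:2]=[CH2:5]>>FC(F)(F)[C:6]1=[CH:2][CH2:5][CH2:3][C@H:4]2CCCC[C@H:7]21`, and what does the calculation give for its barrier?

The reactant `[CH2:3]=[CH:4]CCCC/[CH:7]=[C:6](/[CH:2]=[CH2:5])C(F)(F)F` is one open chain with a diene at one end and a vinyl group at the other. The trifluoromethyl group stands on C6, an inner carbon of the diene that runs through C7, C6, C2 and C5. Its neighbour C2, the other inner carbon, bears one hydrogen, and C5 is an unsubstituted methylene end. C7, the remaining diene end, bears one hydrogen and a tether of four methylene groups. That tether ends at C4, which bears one hydrogen and is double-bonded to C3, a second methylene end. Across the C7-C6 double bond, the tether and the trifluoromethyl group stand on the same side as drawn.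

As drawn, from left to right, this step is an intramolecular Diels-Alder reaction.

The diene contributes C7, C6, C2 and C5, and the vinyl group contributes C4 and C3. Two bonds form. C7-C4 joins the two carbons that the tether links, and C5-C3 joins the two methylene ends. C7-C6 drops to a single bond, as do C2-C5 and C4-C3. C6-C2 rises to a double bond. No bond of the tether or of the trifluoromethyl group changes.

The product `FC(F)(F)[C:6]1=[CH:2][CH2:5][CH2:3][C@H:4]2CCCC[C@@H:7]12` holds two six-membered rings that share one bond. That shared bond is C7-C4. The ring through C5-C3 carries the one remaining double bond, and the ring through the tether has none. C6 now bears the trifluoromethyl group on that double bond, C2 keeps its hydrogen, C5 and C3 are ring methylene groups, and C7 and C4 are stereocentres with one hydrogen each.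

On geometries from B3LYP-D3(BJ)/def2-SVP throughout: electronic energies in the gas phase, with barriers from the reactant at its lowest located minimum.

Between B3LYP/def2-SVP and B3LYP-D3(BJ)/def2-SVP this step's barrier moves by -7.6 kcal/mol: from 24.0 kcal/mol to 16.4 kcal/mol.

Its class, 329 steps computed alike, has a median of -7.3 kcal/mol for that change, with eight of ten from -9.0 kcal/mol to -4.6 kcal/mol: this step lies inside that span.

A next step of this class computed alike: its barrier at B3LYP/def2-SVP plus the class's median, give or take 2.7 kcal/mol, is what to expect at B3LYP-D3(BJ)/def2-SVP: it held in eight of ten or more of these steps.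

For this step too the sum came within the allowance: 16.7 kcal/mol, 0.3 kcal/mol from its barrier at B3LYP-D3(BJ)/def2-SVP.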